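As drawn, `[NH:9]=[CH2:1].C[C:5](=O)[O:3]O>>C[C:5](=O)[NH:9][CH2:1][O:3]O` has methanimine, with two hydrogens on C1 and one on N9, as one molecule and peroxyacetic acid, with a methyl group and a doubly bonded oxygen on its carbonyl carbon C5 and a hydroxyl group on O3, as the other. The steps of one class all share one pattern of changing bonds between the same elements; in this step a carbon-nitrogen bond forms, a carbon-oxygen bond forms, a carbon-oxygen bond breaks and a carbon-nitrogen double bond becomes a single bond; the members are steps that start from two molecules, taken from a public data set and computed anew. For the class it counts which bonds change and which of them share an atom, nothing else in the molecules; no member has more than 10 non-hydrogen atoms. In peroxyacetic acid, O3 is the oxygen bonded to C5, and it is also one of the two oxygens of the peroxide link. C5 has three neighbours: the methyl carbon, the carbonyl oxygen and O3. In methanimine, C1 and N9 are the only non-hydrogen atoms, and each is an end of the double bond. The reacting atoms are four: N9 and C1 from one molecule, C5 and O3 from the other. N9 forms a new bond to C5, and C1 forms a new bond to O3. The C5-O3 bond breaks in the same step, and C1-N9 drops to a single bond. At the saddle point the reacting atoms form a ring of four atoms. The product is an amide with a hydroperoxide on its nitrogen substituent: N9 now bears the acetyl group through C5, and the methylene carbon C1 now bears the hydroperoxy group through O3. One level throughout, B3LYP-D3(BJ)/def2-SVP, geometries and harmonic frequencies included; 298.15 K, ideal gases at 1 atm each; in this class two molecules meet at the saddle point; each barrier is taken from the separated molecules. Zero-point energy, thermal enthalpy and entropy all change on the way up; the first two changes, and minus the temperature times the third, make the electronic barrier a free energy of activation. In free energy the barrier of this step reads 45.9 kcal/mol, in electronic energy 31.9 kcal/mol: they differ by the correction, +14.0 kcal/mol. Two molecules become one unit at the saddle point, so free motion turns into vibration: the entropy term alone comes to +13.4 kcal/mol. +12.3 kcal/mol is the median correction over 65 of the class's steps, and +10.7 kcal/mol to +14.0 kcal/mol holds four in five of them; the step told here lies at the upper end of that range. With only the electronic barrier of a further step in hand: add 12.3 kcal/mol, keep 1.7 kcal/mol as margin; at least four of five counted steps lay inside. Tried on this step: 31.9 kcal/mol and 12.3 kcal/mol add up to 44.2 kcal/mol; the calculation gives 45.9 kcal/mol: 1.7 kcal/mol off, inside the margin. With the geometries unchanged, a better level, ωB97M-V/def2-TZVP, gives this step an electronic barrier of 39.4 kcal/mol.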